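`C/[CH:1]=[CH:4]/[CH:5]=[CH:2]/Cl.c1coc([CH:6]=[O:3])n1`

What does exchanging the group on C2 of the diene do to the barrier and the transition state of its ring closure with an aldehyde? The single change is this: the chloro group on C2 is replaced by a hydroxymethyl group, and everything else stays as drawn. The chloro member reacts as `C/[CH:1]=[CH:4]/[CH:5]=[CH:2]/Cl.c1coc([CH:6]=[O:3])n1>>C[C@H:1]1[CH:4]=[CH:5][C@@H:2](Cl)[C@H:6](c2ncco2)[O:3]1`, the hydroxymethyl member as `C/[CH:1]=[CH:4]/[CH:5]=[CH:2]/CO.c1coc([CH:6]=[O:3])n1>>C[C@@H:1]1[CH:4]=[CH:5][C@H:2](CO)[C@@H:6](c2ncco2)[O:3]1`. In each, two bonds form: C2-C6 links the substituted end of the diene to the aldehyde carbon, and C1-O3 links the end with the methyl group to the aldehyde oxygen. C5-C4 rises to a double bond. C1-C4, C2-C5 and C6-O3 drop to single bonds, and a six-membered ring carrying the oxazole on C6 results. The varied group thus sits on C2, an atom that gains a bond, and its partner there is C6.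

How high is the barrier in each member? How far has C2-C6 come at the transition state, and does the exchange reach C1-O3 at the other end of the diene? Where does the step end?

Energies are given in electronic energy at ωB97M-V/def2-TZVP//B3LYP-D3(BJ)/def2-SVP in the gas phase and a barrier is counted from the separated molecules, unless something else is named. In the calculation, going from the chloro member to the hydroxymethyl member lowers the barrier in electronic energy above the separated molecules at ωB97M-V/def2-TZVP//B3LYP-D3(BJ)/def2-SVP in the gas phase by 3.7 kcal/mol, from 21.5 kcal/mol to 17.8 kcal/mol.

Both transition states are exo, with the reacting atoms in a ring of six. The charges are IAO charges and the bond orders are of Wiberg's kind, in the IAO basis, at B3LYP-D3(BJ)/def2-SVP. The next bond to ask about is C2-C6, the one made at the carbon that carries the group. The share of its change in bond order that C2-C6 has made at the transition state of the chloro member, 39%, is smaller than that at the transition state of the hydroxymethyl member, 45%. On C2 itself, the transition states carry a charge of -0.17 e on C2 at the transition state of the chloro member and a charge of -0.15 e on C2 at the transition state of the hydroxymethyl member. Then comes C1-O3, at the opposite end of the diene, along with the charges on C1 and C6. The two members are about the same in the share of its change in bond order that C1-O3 has made, the charge on C1 and the charge on C6, all at the transition state. Within one structure, the two new bonds can be set against each other: at the transition state of the chloro member, C1-O3 and C2-C6 are about equally far along. O3 is the atom that bonds to C1, and it also stands at the end of the old carbonyl bond. The charge on O3 at the transition state of the chloro member, -0.40 e, is more positive than that at the transition state of the hydroxymethyl member, -0.44 e. As for the position of the saddle point on the path, the transition state is central in both members.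

Now the end of the step, the ring itself: the reaction energy in electronic energy between the separate, relaxed molecules of the two sides at ωB97M-V/def2-TZVP//B3LYP-D3(BJ)/def2-SVP in the gas phase for the chloro member, -28.8 kcal/mol, and that for the hydroxymethyl member, -29.6 kcal/mol, are about the same. Last comes the barrier from the method used for the optimised structures: the barrier in electronic energy above the separated molecules at B3LYP-D3(BJ)/def2-SVP in the gas phase for the chloro member, 16.0 kcal/mol, is higher than that for the hydroxymethyl member, 11.8 kcal/mol.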